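`C[C:3]([O:2][CH2:8][CH:9]=[CH2:5])=[CH2:4]`

Before any energy is quoted, what has to happen to the bonds? C4-C5 forms and O2-C8 breaks. Those are the two changes that carry `C[C:3]([O:2][CH2:8][CH:9]=[CH2:5])=[CH2:4]` over to `C[C:3](=[O:2])[CH2:4][CH2:5][CH:9]=[CH2:8]`. The drawn structures show the remaining four changes as well. C3-O2 rises to a double bond, and C8-C9 rises to a double bond. C4-C3 drops to a single bond, and C9-C5 drops to a single bond. That makes six bonds among six atoms. At the saddle point these reacting atoms form a ring of six atoms, in a chair shape.

How high is that saddle point, and on what footing is the height stated? A convention is needed at this point: unless something else is named, an energy here is an electronic energy at B3LYP-D3(BJ)/def2-SVP in the gas phase, and a barrier is counted from the reactant at its lowest located minimum. The saddle point and the minima on both sides were optimised at that level, and every other level named below is a single point on those geometries. The calculation gives a 27.9 kcal/mol barrier in electronic energy above the reactant at its lowest located minimum at B3LYP-D3(BJ)/def2-SVP in the gas phase.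

Which terms of the model have a hand in this number? By the calculation, at B3LYP-D3(BJ)/def2-SVP, in electronic energy, the D3(BJ) dispersion term lowers the barrier, counted from the reactant at its lowest located minimum, by 3.1 kcal/mol.

What does it do to the barrier to leave the geometry's own level for another one with the same basis set? By the calculation, in electronic energy in the gas phase, the change from B3LYP-D3(BJ)/def2-SVP to M06-2X/def2-SVP//B3LYP-D3(BJ)/def2-SVP raises the barrier, counted from the reactant at its lowest located minimum, by 7.1 kcal/mol. For the next level in line, in electronic energy in the gas phase, the change from B3LYP-D3(BJ)/def2-SVP to ωB97M-V/def2-SVP//B3LYP-D3(BJ)/def2-SVP raises the barrier, counted from the reactant at its lowest located minimum, by 6.5 kcal/mol.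

And what happens at the two levels with the other basis set? Here the calculation says that in electronic energy in the gas phase, the change from B3LYP-D3(BJ)/def2-SVP to ωB97M-V/def2-TZVP//B3LYP-D3(BJ)/def2-SVP raises the barrier, counted from the reactant at its lowest located minimum, by 4.6 kcal/mol. For the remaining level, in electronic energy in the gas phase, the change from B3LYP-D3(BJ)/def2-SVP to ωB97X-D/def2-TZVP//B3LYP-D3(BJ)/def2-SVP raises the barrier, counted from the reactant at its lowest located minimum, by 4.8 kcal/mol.

With the shifts told, which barrier stands at each level? In the calculation, the barrier in electronic energy above the reactant at its lowest located minimum in the gas phase, always with the saddle point and the minima on both sides as optimised at B3LYP-D3(BJ)/def2-SVP, comes to 27.9 kcal/mol at B3LYP-D3(BJ)/def2-SVP, 31.0 kcal/mol at B3LYP/def2-SVP, 35.0 kcal/mol at M06-2X/def2-SVP, 34.5 kcal/mol at ωB97M-V/def2-SVP, 32.5 kcal/mol at ωB97M-V/def2-TZVP and 32.7 kcal/mol at ωB97X-D/def2-TZVP.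

One question is still open: what does the step give back once the saddle point is passed? To begin with, the calculation finds a reaction energy of -19.4 kcal/mol in electronic energy between the separate, relaxed molecules of the two sides at B3LYP-D3(BJ)/def2-SVP in the gas phase. Beside it the calculation finds a reaction energy of -18.8 kcal/mol in electronic energy between the separate, relaxed molecules of the two sides at B3LYP/def2-SVP//B3LYP-D3(BJ)/def2-SVP in the gas phase. Next in the order of levels comes a reaction energy of -17.7 kcal/mol in electronic energy between the separate, relaxed molecules of the two sides at M06-2X/def2-SVP//B3LYP-D3(BJ)/def2-SVP in the gas phase. After that the calculation gives a reaction energy of -20.1 kcal/mol in electronic energy between the separate, relaxed molecules of the two sides at ωB97M-V/def2-SVP//B3LYP-D3(BJ)/def2-SVP in the gas phase. Then it gives a reaction energy of -19.9 kcal/mol in electronic energy between the separate, relaxed molecules of the two sides at ωB97M-V/def2-TZVP//B3LYP-D3(BJ)/def2-SVP in the gas phase. The series closes with a reaction energy of -20.9 kcal/mol in electronic energy between the separate, relaxed molecules of the two sides at ωB97X-D/def2-TZVP//B3LYP-D3(BJ)/def2-SVP in the gas phase.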